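`COC(=O)[C:9]1=[CH:3][CH:6]=[CH:1][CH2:5][S:8]1>>COC(=O)[C:9](/[CH:3]=[CH:6]\[CH:1]=[CH2:5])=[S:8]`

`CC(C)C[C:9]1=[CH:3][CH:6]=[CH:1][CH2:5][S:8]1>>CC(C)C[C:9](/[CH:3]=[CH:6]\[CH:1]=[CH2:5])=[S:8]`

Each of the two reactions drawn here, read from left to right, is a six-electron ring opening of a 2H-thiopyran, in which the bond from sulfur to the saturated ring carbon breaks, to an open-chain thiocarbonyl compound with a cis middle double bond.

Both reactions share one ring skeleton and one set of reacting atoms, and the two drawings differ in a single substituent. Each reactant is a six-membered ring of one sulfur and five carbons, with one saturated ring carbon bearing two hydrogens. Around the ring the labels run S8, C9, C3, C6, C1, C5 and back to S8, with double bonds drawn at C3-C9 and C1-C6. In both the methoxycarbonyl member and the isobutyl member, S8-C5 breaks. No bond forms between atoms that are unbonded in the reactant. Along the ring, S8-C9 rises to a double bond, C3-C9 drops to a single bond, C6-C3 rises to a double bond, C1-C6 drops to a single bond, and C5-C1 rises to a double bond. The changed group sits on C9: the methoxycarbonyl member carries a methoxycarbonyl group there, and the isobutyl member an isobutyl group. C9 keeps its three neighbours and stands directly next to S8, the atom whose bond to C5 breaks. Each product is an open chain running from C5, now a terminal methylene, through C1, C6 and C3 to C9, where S8 stands as the thiocarbonyl sulfur beside the methoxycarbonyl or isobutyl group.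

The level B3LYP-D3(BJ)/def2-SVP and the gas phase apply to every barrier here; both kinds of energy rest on the geometries computed at B3LYP-D3(BJ)/def2-SVP, and the harmonic frequencies are computed there too; a barrier means, for both members, the height above the reactant at its lowest located minimum; at 1.0 kcal/mol or less a gap counts as too close to call; 298.15 K and 1 atm, ideal gas, are the conditions of the free energies. In electronic energy, the methoxycarbonyl member has a barrier of 28.5 kcal/mol and the isobutyl member one of 25.9 kcal/mol; between the two lies a gap of 2.6 kcal/mol, the isobutyl member being the lower. In free energy one finds a barrier of 26.8 kcal/mol for the methoxycarbonyl member and of 24.8 kcal/mol for the isobutyl member; the isobutyl member's is the lower by 2.0 kcal/mol. From electronic energy to free energy the methoxycarbonyl member's barrier moves by -1.7 kcal/mol and the isobutyl member's by -1.1 kcal/mol; taken as the isobutyl member's barrier less the methoxycarbonyl member's, the gap is -2.6 kcal/mol in electronic energy and -2.0 kcal/mol in free energy, a move of 0.6 kcal/mol. Taking the counted pairs of the class together, 263 pairs of 242 reactions, a barrier's move has a median size of 1.6 kcal/mol, a gap's move one of 0.2 kcal/mol, and eight of ten gaps move by no more than 0.7 kcal/mol; 160 of the pairs have a gap that is called in electronic energy: in free energy the order is kept in 150 of these, turned round in none and too close to call in 10; the count takes in this pair too. Where a further pair of the class comes in, the gap in electronic energy stands for the gap in free energy, give or take 0.7 kcal/mol in eight cases of ten; against a gap's 0.2 kcal/mol, a barrier's own median move is 1.6 kcal/mol: twice as much or more; these numbers leave aside how near the harmonic treatment comes to the truth. With 0.6 kcal/mol, the move of this pair's gap lies within the allowance of 0.7 kcal/mol; the pair's order holds: the isobutyl member has the lower barrier in electronic energy and in free energy.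

How often such an estimate holds was counted on some computed cases of the class; for further cases it may hold less often.

The electronic barriers are better taken from ωB97M-V/def2-TZVP, which on the same geometries gives 35.8 kcal/mol for the methoxycarbonyl member and 33.3 kcal/mol for the isobutyl member.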